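`C[C:7]1(C)[S:1][CH:4]=[CH:8][CH:2]=[C:3]1c1ccc(C#N)cc1`

Two methyl groups sit on C7, the saturated ring carbon bonded to S1, and C3 next to it carries a benzene ring with a cyano group opposite the point of attachment, as the drawing shows: `C[C:7]1(C)[S:1][CH:4]=[CH:8][CH:2]=[C:3]1c1ccc(C#N)cc1>>C[C:7](C)=[C:3](c1ccc(C#N)cc1)/[CH:2]=[CH:8]\[CH:4]=[S:1]`. The ring has six atoms, and S1 is one of them. On the right the chain ends in a carbon-sulfur double bond at C4, and at its other end stands C7 with its two methyl groups.

As drawn, from left to right, this step is a six-electron ring opening of a 2H-thiopyran, in which the bond from sulfur to the saturated ring carbon breaks, to an open-chain thiocarbonyl compound with a cis middle double bond.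

Reading the drawing, S1-C7 breaks, C7-C3, S1-C4 and C2-C8 each rise to a double bond, and C3-C2 and C8-C4 each drop to a single bond.

The forecaster reasoned that the bond to the tertiary carbon was already long and weak. It expected the new substituted alkene and conjugation with the aryl group to help the climb. The forecaster judged the carbon-sulfur double bond weak, so trading a carbon-carbon pi bond for it should be costly, but it mistook the trade: the number of carbon-carbon pi bonds stays the same, and what is given up overall is the S1-C7 sigma bond. It expected the open form to lie uphill of the ring, by a penalty that the methyl groups and the aryl conjugation would trim.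

To put energies on all this, barriers are counted from the reactant at its lowest located minimum; unless something else is named they are given in electronic energy, in the gas phase, at ωB97M-V/def2-TZVP//B3LYP-D3(BJ)/def2-SVP. The calculation arrives at a barrier of 30.7 kcal/mol in electronic energy above the reactant at its lowest located minimum at ωB97M-V/def2-TZVP//B3LYP-D3(BJ)/def2-SVP in the gas phase. The blind forecast of 28.0 kcal/mol for the barrier in electronic energy above the reactant at its lowest located minimum at ωB97M-V/def2-TZVP//B3LYP-D3(BJ)/def2-SVP in the gas phase lies 2.7 kcal/mol under the calculated value.

The same saddle point can be quoted in other kinds of energy. Next in line comes a barrier of 29.4 kcal/mol in electronic energy with zero-point energy above the reactant at its lowest located minimum at ωB97M-V/def2-TZVP//B3LYP-D3(BJ)/def2-SVP in the gas phase. The enthalpy of activation is the heat content of the saddle point minus that of the reactant, with zero-point and thermal vibrational energy counted in. For that heat cost the calculation has a barrier of 29.4 kcal/mol in enthalpy above the reactant at its lowest located minimum at ωB97M-V/def2-TZVP//B3LYP-D3(BJ)/def2-SVP in the gas phase. The free-energy figure is a barrier of 29.2 kcal/mol in free energy (harmonic, 1 atm) above the reactant at its lowest located minimum at ωB97M-V/def2-TZVP//B3LYP-D3(BJ)/def2-SVP in the gas phase. Changing the treatment of the low modes gives a barrier of 29.2 kcal/mol in free energy (low modes after Grimme, 1 atm) above the reactant at its lowest located minimum at ωB97M-V/def2-TZVP//B3LYP-D3(BJ)/def2-SVP in the gas phase. Moving the standard state gives a barrier of 29.2 kcal/mol in free energy (harmonic, 1 M) above the reactant at its lowest located minimum at ωB97M-V/def2-TZVP//B3LYP-D3(BJ)/def2-SVP in the gas phase. Both changes at once give a barrier of 29.2 kcal/mol in free energy (low modes after Grimme, 1 M) above the reactant at its lowest located minimum at ωB97M-V/def2-TZVP//B3LYP-D3(BJ)/def2-SVP in the gas phase.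

Now hold the structures still and change only the method. With the saddle point and the minima on both sides kept as optimised at B3LYP-D3(BJ)/def2-SVP, the barrier in electronic energy above the reactant at its lowest located minimum in the gas phase comes to 22.6 kcal/mol at B3LYP-D3(BJ)/def2-SVP, 21.6 kcal/mol at B3LYP/6-31G(d), 26.9 kcal/mol at PBE0-D3(BJ)/def2-SVP, 28.4 kcal/mol at ωB97X-D/6-311+G(d,p) and 30.7 kcal/mol at ωB97M-V/def2-TZVP. In a first comparison, going from B3LYP-D3(BJ)/def2-SVP to B3LYP/6-31G(d)//B3LYP-D3(BJ)/def2-SVP, in electronic energy in the gas phase, moves the barrier, counted from the reactant at its lowest located minimum, by 1.0 kcal/mol, which counts as about the same. In the second, going from B3LYP-D3(BJ)/def2-SVP to PBE0-D3(BJ)/def2-SVP//B3LYP-D3(BJ)/def2-SVP, in electronic energy in the gas phase, raises the barrier, counted from the reactant at its lowest located minimum, by 4.3 kcal/mol. In the third, going from B3LYP-D3(BJ)/def2-SVP to ωB97X-D/6-311+G(d,p)//B3LYP-D3(BJ)/def2-SVP, in electronic energy in the gas phase, raises the barrier, counted from the reactant at its lowest located minimum, by 5.8 kcal/mol.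

That leaves where the step leads. The step ends with a reaction energy of 23.8 kcal/mol in electronic energy between the minima at the two ends of the path at ωB97M-V/def2-TZVP//B3LYP-D3(BJ)/def2-SVP in the gas phase. The geometry's own method has a reaction energy of 18.8 kcal/mol in electronic energy between the minima at the two ends of the path at B3LYP-D3(BJ)/def2-SVP in the gas phase. The calculation also holds a reaction energy of 19.4 kcal/mol in electronic energy between the separate, relaxed molecules of the two sides at ωB97M-V/def2-TZVP//B3LYP-D3(BJ)/def2-SVP in the gas phase. The blind forecast of 9.0 kcal/mol for the reaction energy in electronic energy between the separate, relaxed molecules of the two sides at ωB97M-V/def2-TZVP//B3LYP-D3(BJ)/def2-SVP in the gas phase lies 10.4 kcal/mol under the calculated value.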